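What happens in this step, and how far apart do its barriers lie when two kinds of calculation are set side by side?

Start with the groups on the reacting atoms, as drawn: `C[C:7]1(C)[CH:5]=[C:1](c2cccc(Cl)c2)[CH:2]=[CH:8][S:9]1>>C[C:7](C)=[CH:5]/[C:1](c1cccc(Cl)c1)=[CH:2]\[CH:8]=[S:9]`. Two methyl groups sit on C7, and S9, bonded to C7, carries no substituent. C5, the ring neighbour of C7 on the carbon side, bears one hydrogen. C1, the next atom along, carries a phenyl ring with a chlorine atom in the meta position. C2 and C8 bear one hydrogen each.

The step drawn here, read from left to right, is a six-electron ring opening of a 2H-thiopyran, in which the bond from sulfur to the saturated ring carbon breaks, to an open-chain thiocarbonyl compound with a cis middle double bond.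

The reactant is a six-membered ring; going round from sulfur, it runs S9, C8, C2, C1, C5, C7 and back to S9. It has two double bonds, C5-C1 and C2-C8, and S9 is singly bonded to both of its ring neighbours. The one bond that breaks is S9-C7, and no bond forms between atoms that were unbonded in the ring. C7-C5 rises to a double bond, C1-C2 rises to a double bond, and S9-C8 rises to a double bond. C5-C1 drops to a single bond, and C2-C8 drops to a single bond. In the product, sulfur is a chain end bonded to C8 alone, and C7 is the opposite chain end, carrying its two methyl groups on a double bond.

Barriers from the reactant at its lowest located minimum, in electronic energy, in the gas phase, on geometries optimised at B3LYP-D3(BJ)/def2-SVP. This step's barrier reads 21.4 kcal/mol at B3LYP-D3(BJ)/def2-SVP and 29.9 kcal/mol at ωB97M-V/def2-TZVP, a move by +8.5 kcal/mol. The median move among 290 steps of its class computed alike is +8.0 kcal/mol; eight of ten are found in the span from +7.2 kcal/mol to +8.5 kcal/mol: this step lies at the upper edge of that span. For a next step computed alike expect the barrier at ωB97M-V/def2-TZVP within 0.8 kcal/mol of its barrier at B3LYP-D3(BJ)/def2-SVP plus the class's median: among the steps counted the allowance covered eight of ten or more. With nothing added this step's barriers at B3LYP-D3(BJ)/def2-SVP and at ωB97M-V/def2-TZVP lie 8.5 kcal/mol apart; the sum with the median, 29.4 kcal/mol, is 0.5 kcal/mol off, within the allowance. The 290 steps counted include this step.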